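Take `COc1cccc([C:6](=O)[C@@:4]2(C)[CH:7]=[CH:1][CH:3]=[CH:5]2)c1>>COc1cccc([C:6](=O)[C@@H:7]2[C:4](C)=[CH:5][CH:3]=[CH:1]2)c1`: C6-C7 has to form and C6-C4 has to break. These are the only two bonds made or lost in the step, and C6 is an end of both of them.

What is C6 in the reactant? It is the carbonyl carbon of a ketone, bonded to the methoxyphenyl ring on one side and to C4 on the other. C4 belongs to a five-membered ring and carries four carbon neighbours: C6, the methyl group, C5 and C7. It bears no hydrogen. The other ring atoms, C7, C1, C3 and C5, each bear one hydrogen, and the two double bonds of the ring are drawn at C7-C1 and C3-C5.

Where does the acyl group go? C7 is a direct ring neighbour of C4, so the group shifts by one ring position. The carbonyl group stays intact on the way, and the methoxyphenyl ring travels with C6. The methyl group remains on C4.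

What must the ring do in return? C7 takes on the acyl group, keeps its hydrogen and ends up as the saturated ring carbon. C4, with three neighbours left, needs a double bond. C4-C5 rises to a double bond and C1-C3 rises to a double bond. C7-C1 drops to a single bond and C3-C5 drops to a single bond. The product ring again has five members and two double bonds, and the saturated position has passed from C4 to C7. As drawn, that position has a stereo mark on each side of the arrow, but it is a stereocentre only in the product.

How high is the barrier to this shift, and how far does it differ from one surrounding to the next?

No structure was relaxed in a solvent: each number there rests on single points at the gas-phase geometries and is set against the gas phase; energies are electronic, at B3LYP-D3(BJ)/def2-SVP, the barrier counted from the minimum at the reactant end of the path; 0.5 kcal/mol or less counts as about the same. The calculation gives the shift of the acyl group a barrier of 23.0 kcal/mol in the gas phase. Acetonitrile lowers the barrier by 0.5 kcal/mol in the conductor-like model and lowers it by 0.5 kcal/mol in SMD: both count as about the same as in the gas phase. Toluene lowers the barrier by 0.3 kcal/mol in the conductor-like model and lowers it by 0.2 kcal/mol in SMD: both count as about the same as in the gas phase. In the conductor-like model the barrier comes out about the same in acetonitrile and in toluene: 0.2 kcal/mol apart.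

The charges are IAO charges. The labelled atoms are the carbonyl carbon C6 and the ring carbons C4, C7, C1, C3 and C5; at them C6-C7 forms, C6-C4 breaks, C4-C5 rises to a double bond, C1-C3 rises to a double bond, C7-C1 drops to a single bond and C3-C5 drops to a single bond. Signs aside, the labelled atoms bear about as much charge at the transition state as at the reactant end of the path. Take 100 steps computed alike whose labelled atoms bear about as much charge, signs aside, at the transition state: acetonitrile in the conductor-like model lowers the barrier in 46 of them, leaves it about the same in 36 and raises it in 18; this step is among the 36 with about the same barrier; in SMD acetonitrile leaves this step's barrier about the same.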